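`[CH2:2]1[CH2:4][CH2:1][N:7]([C@@H:6]([C:3](=O)OC)[CH2:5]1)S(N(C(=O)C=C)c1ccc(cc1Cl)F)(=O)=O`

This molecule holds a piperidine ring and a benzene ring, joined through a sulfonyl group and a second nitrogen: N7 of the piperidine carries the sulfur, and that sulfur carries the nitrogen bearing the benzene ring and an acryloyl group. `[CH2:2]1[CH2:4][CH2:1][N:7]([C@@H:6]([C:3](=O)OC)[CH2:5]1)S(N(C(=O)C=C)c1ccc(cc1Cl)F)(=O)=O` The moving part is the piperidine itself, C1-C4-C2-C5-C6-N7, and C6 carries the methyl ester through C3. You asked how much energy this ring needs to start moving. The step is a piperidine ring leaving its chair. Both ends of the path carry identical bonds. The geometries and energies are those of OrbMol v2, a neural network potential.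

The forecaster read the ring as a chair with C3 axial on C6, reasoning that N7 was flattened by delocalisation into the sulfur and that an equatorial C3 would press against the sulfonyl group. The forecaster then took eclipsing along C1-C4-C2-C5 as the main cost, comparable to that in a plain carbon ring. The forecaster judged that the nearly planar N7 and its shorter bonds would soften the ring and partly prepay the climb. The twist-boat also seemed able to hold C3 clear of the sulfonyl group while easing its contacts across the ring. Against this relief, the forecaster weighed the sulfonyl group, which might have to rotate and give up favourable contacts with the ester. The forecaster therefore settled on a barrier a little below the plain carbon ring's value and a clear uphill step to the twist-boat.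

The chair is the one in which C3 on C6 is axial. Whether this chair is the lower of the two was not computed. The ring begins as a chair and ends as a twist-boat. The ring and N7 each carry a geometric reading along the path. The ring's puckering amplitude goes from 0.53 Å in the chair to 0.54 Å at the top and to 0.76 Å in the twist-boat. The total of the bond angles around N7 goes from about 355° in the chair to 355° at the top and to about 355° in the twist-boat. Barriers start from the starting form, in gas-phase electronic energy. The ring faces a barrier of 9.6 kcal/mol. The path was traced from one starting conformer. For the barrier the forecast came to 9.5 kcal/mol, 0.1 kcal/mol too low. The second minimum sits 2.7 kcal/mol above the first. For end minus start the forecast came to 4.5 kcal/mol, 1.8 kcal/mol too high. The potential was built to copy ωB97M-V with def2-TZVPD. The twist-boat sits behind a return barrier of 6.9 kcal/mol. The opposite chair lies beyond this step and was not calculated.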